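In `C/[N:1]=[C:5](/C)[C:9](=[O:7])[NH:8]O>>C[N:1]([C:5](C)=[C:9]=[O:7])[NH:8]O`, N8-N1 has to be made and N8-C9 has to be broken. Sorted by what happens to the bonds, this step stands with steps that start from one molecule, from a public data set, recomputed at one level, in which likewise a nitrogen-nitrogen bond forms, a carbon-nitrogen bond breaks, a carbon-carbon single bond becomes a double bond and a carbon-nitrogen double bond becomes a single bond. In the steps of one class the same bonds change and the same ones share an atom; the members have at most 9 non-hydrogen atoms.

What is the starting molecule? It is an open chain with no ring. C9 is a carbonyl carbon, double-bonded to O7 and singly bonded to C5 and N8. N8 bears one hydrogen and a hydroxyl group, so the right-hand end of the chain is an amide with a hydroxyl group on its nitrogen. C5 bears a methyl group and is double-bonded to N1, which bears a second methyl group, so an imine stands directly next to the carbonyl carbon.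

What happens at N8? N8-C9 breaks and N8-N1 forms in the same step, and N8 changes its partner from carbon to nitrogen. At the saddle point N8, C9, C5 and N1 make a ring of four atoms, and O7 lies outside it.

What happens along the carbon chain? C5-N1 drops to a single bond, and C9-C5 rises to a double bond.

What is new in the product? It is a ketene: C9 now bears double bonds to C5 and O7 and nothing else. C5 now bears its methyl group and a single bond to N1. N1 now bears three single bonds, to methyl, C5 and N8, and the new nitrogen-nitrogen bond makes a hydrazine unit.

Both barriers count from the minimum at the reactant end of the path, at B3LYP-D3(BJ)/def2-SVP, with geometries and harmonic frequencies of that level, as an ideal gas at 298.15 K and 1 atm; in this class one molecule passes through the saddle point. To reach a free energy of activation the electronic barrier is corrected for zero-point energy, for thermal enthalpy and, through minus the temperature times its change, for entropy. The electronic barrier of this step, 72.7 kcal/mol, becomes 73.5 kcal/mol in free energy: the correction amounts to +0.8 kcal/mol. Counted over 56 of the class's steps, the correction has a median of -1.5 kcal/mol; the middle four fifths reach from -2.5 kcal/mol to -0.6 kcal/mol; the step told here lies over that range. An estimate for a further step of the class: its electronic barrier with 1.5 kcal/mol taken off, give or take 1.0 kcal/mol; at least four counted steps in five bear that out. On this step the rule predicts 71.2 kcal/mol, the calculation finds 73.5 kcal/mol, 2.3 kcal/mol away, outside the margin.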